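`Br[C:2](=[CH2:9])[CH:6]=[O:4].CCO[CH:3]=[CH2:1]`

C9-C1 and O4-C3 are the two bonds that have to be made in `Br[C:2](=[CH2:9])[CH:6]=[O:4].CCO[CH:3]=[CH2:1]>>CCO[C@@H:3]1[O:4][CH:6]=[C:2](Br)[CH2:9][CH2:1]1`.

As drawn, from left to right, this step is a hetero-Diels-Alder reaction of a heterodiene with an alkene.

Which atoms does each molecule bring? The heterodiene is an aldehyde: O4 is doubly bonded to C6, C6 is bonded to C2, and C2 is doubly bonded to the methylene carbon C9. Bromine sits on C2, and C6 carries one hydrogen. The alkene is ethyl vinyl ether: C3 carries the ethoxy group and one hydrogen, and C1 is the methylene carbon doubly bonded to C3.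

What is gone on the product side? C9-C2 drops to a single bond, C6-O4 drops to a single bond, and C1-C3 drops to a single bond. Between these atoms, C2-C6 rises to a double bond.

What stands at the reacting atoms in the product? It is a six-membered ring of O4, C6, C2, C9, C1 and C3, a dihydropyran. C3 now bears two oxygens, O4 and that of the ethoxy group, and is drawn with one defined configuration. C9 and C1 are neighbouring methylene carbons. The new double bond carries bromine at C2, and hydrogen and O4 at C6, which makes this end of the ring an enol ether.

The two levels differ in how the energy is computed, not in the structures: the geometries are those of B3LYP-D3(BJ)/def2-SVP; reaction energies are differences between the separate, relaxed molecules of the two sides; electronic energies in the gas phase are used throughout.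

At B3LYP/def2-SVP this step's reaction energy is -29.7 kcal/mol; at B3LYP-D3(BJ)/def2-SVP it is -36.2 kcal/mol; that is a shift of -6.5 kcal/mol.

In this class, with 174 steps counted, shifts run from -8.8 kcal/mol to -5.6 kcal/mol in eight cases of ten, with a median of -6.8 kcal/mol; this step, one of those counted, lies inside that span.

As to a further step of the class, take 6.8 kcal/mol off the value at B3LYP/def2-SVP, and the result estimates that step's reaction energy at B3LYP-D3(BJ)/def2-SVP; 2.0 kcal/mol is the margin, as far as that span reaches from the median; such a margin covers the move from one level to the other and says nothing of the error left at the second.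

On this step: -29.7 kcal/mol less 6.8 kcal/mol gives -36.5 kcal/mol; the calculation at B3LYP-D3(BJ)/def2-SVP has -36.2 kcal/mol, a gap of 0.3 kcal/mol, inside the margin.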